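Look at the board with me: `c1(-[c:10]2[n:1][n:4][c:3]([n:11][n:9]2)C)ccc(cc1)C(Nc1c(cnc2n(CCCCC)ncc21)C(N1CCC1)=O)=O.[CH:8]1=[CH:5][C@H]2C[C@@H]1CC2>>[N:9]1[C@@:10]2([N:1]=[N:4][C@@:3]([C@@H:8]3[C@@H]4C[C@H]([C@H:5]23)CC4)([N:11]=1)C)c1ccc(C(=O)Nc2c3c(ncc2C(N2CCC2)=O)n(nc3)CCCCC)cc1`

What comes to mind on seeing these two molecules? The forecaster judged the tetrazine ring to be electron-poor, with a low-lying acceptor orbital that should favour reaction. The forecaster was given the drawings, the bonds that change, the method and the questions, and no number.

Now read the drawing for yourself. In the substrate a six-membered ring holds four nitrogen atoms and two carbon atoms. Those carbons are C10, which carries the aryl group, and C3, which carries a methyl group. The norbornene offers its double bond between C5 and C8. Two bonds form, C10-C5 and C3-C8. C5-C8 turns into a single bond. C10-N9, C10-N1, N11-C3 and C3-N4 drop to single bonds, and N9-N11 and N4-N1 rise to double bonds. In kind, the step is a cycloaddition of an alkene to a tetrazine, as far as the bicycle that still holds nitrogen.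

How reactive should this ring be? The methyl group should donate electron density and slightly deactivate the ring. The forecaster judged the aryl group only mildly withdrawing through its para amide. The forecaster concluded that this tetrazine should be moderately reactive and not highly activated. Distorting the planar ring into a boat should also cost considerable energy. The forecaster inferred a barrier from these points.

What about the two forming bonds? The forecaster thought the aryl group could delocalise developing charge at C10. Such delocalisation favours attack at the far carbon, C3, but the forecaster mistakenly took it to make C10 the more electrophilic end, and thought the methyl group should make C3 less electrophilic. So the forecaster expected C10-C5 to be the shorter bond at the transition state. The forecaster expected the gap between the two lengths to be modest because the two substituents differed only moderately in electronic effect.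

Now turn to the calculation. A neural network potential named OrbMol v2 supplied both geometries and energies. The potential stands in for ωB97M-V with def2-TZVPD. A small network taught on like steps at the potential's target DFT level corrected geometries and energies alike. Barriers count from the partners' complex, as gas-phase electronic energy.

What is the barrier? The computed step has a 15.3 kcal/mol barrier. The blind forecast of 18.0 kcal/mol for the barrier was 2.7 kcal/mol too high. Just one starting arrangement and conformer of the partners was followed.

And the step as a whole? Here you read an energy of reaction of -22.1 kcal/mol between the path's two minima.

What do the new bonds look like in the product? There you find C10-C5 measuring 1.56 Å at the path's end and a C3-C8 distance of 1.55 Å at the end of the path.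

Now look inside the saddle point. Bond orders (Wiberg) and charges stem from GFN2-xTB. The two forming bonds show C10-C5 with a bond order of 0.26 at the saddle and C3-C8 with a bond order of 0.30. The norbornene's double bond appears as C5-C8 with a bond order of 1.52. Around C10 you see C10-N9 with a bond order of 1.26 and C10-N1 with a bond order of 1.22. Around C3 you see N11-C3 with a bond order of 1.25 and C3-N4 with a bond order of 1.22. The two nitrogen pairs show N9-N11 with a bond order of 1.51 and N4-N1 with a bond order of 1.56.

Finally, the distances at that same saddle point. The computed structure shows C10-C5 at 2.20 Å at the saddle. The guess of 2.17 Å for C10-C5 turned out 0.03 Å too short.

And the other forming bond? C3-C8 in the transition state, 2.15 Å, is shorter than C10-C5, 2.20 Å. The blind forecast of 2.28 Å for C3-C8 in the transition structure turned out 0.13 Å too long.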